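The forecaster could see the two reactants, the product and the list of bonds that change. It could see the level and the medium that were asked for. It could see no energy, no length and no bond order.

The drawn structures say this much. One reactant is `C#C[C:8](=C)[N:7]=C`, in which C8 carries an ethynyl group, a terminal methylene group and the nitrogen N7, and N7 in turn holds a second methylene group by a double bond. The other reactant is `O=[C:4]=[NH:5]`, in which C4 sits between an oxygen and N5, and N5 bears a hydrogen. The product is the single molecule `C#C[C:8](=C)[NH:5][C:4](=O)[N:7]=C`. Setting the pictures side by side, C4-N7 forms, N5-C8 forms and C8-N7 breaks. The four atoms C4, N5, C8 and N7 make up a ring of four at the saddle point.

From these drawings the forecaster reasoned that a four-centre exchange is an awkward arrangement, so the barrier should be a costly one. It thought that the carbonyl group flanked by two nitrogens would stabilise the product. The forecaster argued that the ethynyl group on C8 and the methylene group on N7 would help only slightly with that cost. On the bonds, the forecaster held that the lone pair on N7 should attack C4 readily, so that C4-N7 was expected to stand close to its final length at the saddle point. It expected C8-N7 to be considerably stretched there. The forecaster concluded that the transition state would be late and would look like the product.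

Now the calculation, geometry first. The saddle point shows lengths of 1.49 Å for C4-N7 and 1.82 Å for N5-C8 and 1.71 Å for C8-N7 at the transition state. Set against each other, N5-C8 at the transition state, 1.82 Å, is longer than C4-N7, 1.49 Å, and C8-N7 at the transition state, 1.71 Å, is shorter than N5-C8, 1.82 Å.

Lengths alone leave open how strong each contact is, and bond orders speak to that. For what follows, charges are IAO charges and bond orders are Wiberg bond orders in the IAO basis, at B3LYP-D3(BJ)/def2-SVP on the data set's geometries. The calculation gives a bond order of 0.84 for C4-N7 at the transition state and a bond order of 0.61 for C8-N7. For the second new bond it gives a bond order of 0.52 for N5-C8. For the fourth side of the ring it gives a bond order of 1.36 for N5-C4. On how far each has come: C4-N7 has made 80% of its change in bond order, and N5-C8 has made 51% of its change in bond order. For the bond that is given up, C8-N7 has made 44% of its change in bond order. Over the whole set, the three forming and breaking bonds have made 58% of their change in bond order on average. The calculation also gives a synchronicity of 0.81 at the transition state. On the pairs that can be ranked: at the transition state, C4-N7 is further along than N5-C8, and at the transition state, C4-N7 is further along than C8-N7.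

The charges tell how the four ring atoms share the electrons. The calculation finds C4 with a charge of 0.47 e at the transition state and N5 with a charge of -0.43 e. On the other two corners it finds C8 with a charge of 0.18 e and N7 with a charge of -0.08 e.

That leaves the question of height. For the energies, the level is B3LYP-D3/TZVP in the gas phase and the energies are given in electronic energy, unless something else is named; a barrier is counted from the separate reactants, each as the data set optimised it on its own. The energies are the RGD1 data set's own, at B3LYP-D3/TZVP; the set assigned the saddle point to this reaction with a trained classifier and reports no path followed from it at a DFT level; bond orders and charges are ours, at B3LYP-D3(BJ)/def2-SVP on the data set's geometries. The calculation gives a 50.3 kcal/mol barrier in electronic energy at B3LYP-D3/TZVP in the gas phase (above the separate reactants, each as the data set optimised it on its own). Between the two sides it gives a reaction energy of -16.8 kcal/mol in electronic energy at B3LYP-D3/TZVP in the gas phase (between the molecules of the two sides, each as the data set optimised it on its own). For the way back it gives a 67.1 kcal/mol reverse barrier in electronic energy at B3LYP-D3/TZVP in the gas phase (above the product as the data set optimised it on its own).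

The verdicts come guess by guess. On the new bond from N7 to the carbonyl carbon: the blind forecast of 1.55 Å for C4-N7 at the transition state came out 0.06 Å too long, which counts as a hit. On the bond that C8 gives up: the forecast of 1.95 Å for C8-N7 came out 0.24 Å too long. On where the saddle point lies between the two sides: the blind forecast that the transition state would be late does not hold: the transition state is central. On the height: the blind forecast of 33.0 kcal/mol for the barrier in electronic energy at B3LYP-D3/TZVP in the gas phase (above the separate reactants, each as the data set optimised it on its own) came out 17.3 kcal/mol too low.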